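Take a look at what you have on the board: `O=[C:1]1[O:5][CH2:3][C@H:4]1Cl>>O=[C:1]=[CH:4]Cl.[O:5]=[CH2:3]`. What sits on the atoms that matter? C1 is a carbonyl carbon: it carries an oxygen by a double bond and stands between O5 and C4. O5 is an ether-type oxygen, joined to C1 and to C3. C3 is a methylene carbon with two hydrogens. C4 carries one chlorine and one hydrogen, and it is the one stereocentre of the molecule, drawn with a single configuration. As drawn, from left to right, this step is a [2+2] cycloreversion of a beta-lactone to a ketene and a carbonyl compound.

Now read the reactant as a ring. How many atoms does that ring have? Four: C1, O5, C3 and C4, joined by four single bonds, with the carbonyl oxygen and the chlorine outside it. The chlorine stands on the ring carbon next to the carbonyl carbon, and the methylene carbon links that same chlorine-bearing carbon to the ring oxygen.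

Which bonds have to change? Two opposite sides of the ring are lost: C4-C3 breaks, and O5-C1 breaks. Each of the other two sides gains a bond: C4-C1 rises to a double bond, and C3-O5 rises to a double bond. The carbonyl oxygen stays on C1, and the chlorine and the hydrogen stay on C4.

And what is new on the right? You now have two open molecules where you had one ring. The stereocentre at C4 is gone, and C1 bears two double bonds in the ketene. The second molecule is formaldehyde, with its two hydrogens on C3.

On geometries from B3LYP-D3(BJ)/def2-SVP throughout: electronic energies in the gas phase, with barriers from the reactant at its lowest located minimum. -2.8 kcal/mol: by so much this step's barrier moves from B3LYP-D3(BJ)/def2-SVP, 53.9 kcal/mol, to B3LYP-D3(BJ)/def2-TZVP, 51.1 kcal/mol. In its class, 161 steps computed alike, the same change comes to -2.7 kcal/mol in the median and to between -3.6 kcal/mol and -2.3 kcal/mol in eight of ten: this step lies inside that span. Add the class's median to a barrier at B3LYP-D3(BJ)/def2-SVP: in eight of ten or more of these steps the sum lay within 0.9 kcal/mol of the barrier at B3LYP-D3(BJ)/def2-TZVP; on a next step of the class allow for as much. This step's own sum, 51.2 kcal/mol, misses its barrier at B3LYP-D3(BJ)/def2-TZVP by 0.1 kcal/mol: within the allowance. B3LYP-D3(BJ)/def2-TZVP puts this step's barrier too low: on the same geometries ωB97M-V/def2-TZVP gives 59.1 kcal/mol.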